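Bonds to make and break in `C[Se][CH:6]=[CH2:5].C[C:1](=[O:7])[O:3][OH:9]>>C[Se][C@@H:6]1[CH2:5][O:9]1.C[C:1]([OH:7])=[O:3]`: C5-O9, C6-O9 and H9-O7 form, O9-H9 and O9-O3 break. That makes three new bonds and two lost ones. Three further bonds change order: C5-C6 drops to a single bond, C1-O7 drops to a single bond, and O3-C1 rises to a double bond.

Start with the partners as drawn. In `[CH2:5]=[CH:6][Se]C` the double bond runs between C5 and C6. C6 is the carbon joined to selenium, which carries a methyl group, and C5 is the terminal methylene end. The other partner, `C[C:1](=[O:7])[O:3][OH:9]`, is a peroxy acid. C1 carries a methyl group, a double bond to O7 and a single bond to O3; O3 is joined to O9, and O9 carries H9. Read along the chain, that is O7, C1, O3, O9, H9.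

O9 starts with two bonds, to O3 and H9, and it ends with two bonds, to C5 and C6. H9 stays on the acid side: it ends on O7, at the other end of the chain. O3 ends with C1 as its one neighbour, and O3-C1 rises to a double bond. C1-O7 drops to a single bond, and O7 carries the former H9. The two oxygens on C1 trade roles: O7 is the carbonyl oxygen of the reactant and the hydroxyl oxygen of `C[C:1](=[O:3])[OH:7]`, while O3 is the peroxide oxygen of the reactant and the carbonyl oxygen of the product.

On the other side, `C[Se][C@@H:6]1[CH2:5][O:9]1` is a three-membered ring of two carbons and one oxygen. C6 ends with four different neighbours: hydrogen, selenium, C5 and O9. Nothing changes at selenium as drawn, and the methyl group on C1 rides along. All these changes belong to the same step.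

Each number in a solvent rests on single points at the gas-phase geometries, in electronic energy at B3LYP-D3(BJ)/def2-SVP, and is set against the gas phase; the barrier is counted from the complex of the two partners; up to 0.5 kcal/mol counts as about the same. The calculation finds a barrier of 18.0 kcal/mol in the gas phase. With the conductor-like model, acetonitrile lowers the barrier by 3.2 kcal/mol; toluene lowers it by 1.7 kcal/mol. With SMD, acetonitrile lowers the barrier by 2.1 kcal/mol; toluene lowers it by 0.9 kcal/mol. For acetonitrile SMD leaves the barrier 1.1 kcal/mol above the conductor-like model's, the larger of the two gaps between the models. The charges are IAO charges. The named atoms are C5 and C6 of the double bond and C1, O3, O7, O9 and H9 of the peroxy acid; at them C5-O9, C6-O9 and H9-O7 form, O9-H9 and O9-O3 break, C5-C6 and C1-O7 drop to single bonds, and O3-C1 rises to a double bond. Signs aside, the named atoms bear 0.14 e more charge at the transition state than at the reactant end of the path. Of every 100 steps computed alike whose named atoms bear over 0.10 e more charge, signs aside, at the transition state, acetonitrile in the conductor-like model lowers the barrier in 64, leaves it about the same in 20 and raises it in 16: this step is one of the 64 with the lower barrier; in SMD acetonitrile lowers this step's barrier.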